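`CO/[CH:2]=[CH:3]/CCC/[CH:4]=[C:9](\C(F)(F)F)[CH:6]=[CH2:1]`

A methoxy group sits on C2 and a trifluoromethyl group sits on C9 in this step: `CO/[CH:2]=[CH:3]/CCC/[CH:4]=[C:9](\C(F)(F)F)[CH:6]=[CH2:1]>>CO[C@H:2]1[CH2:1][CH:6]=[C:9](C(F)(F)F)[C@H:4]2CCC[C@@H:3]21`. As drawn, from left to right, this step is an intramolecular Diels-Alder reaction.

The reactant is one open-chain molecule with three carbon-carbon double bonds and no ring: C1-C6, C9-C4 and C2-C3. C1 is a methylene end, and C6 bears one hydrogen. C6 is singly bonded to C9. C9 bears no hydrogen and carries the trifluoromethyl group. The atoms C1, C6, C9 and C4 make up a run of four carbons with double, single and double bonds in turn, and the trifluoromethyl group stands on an inner carbon of that run. C4 has one hydrogen and a tether of three methylene groups, which runs to C3. C3 has one hydrogen, and C2 has one hydrogen plus the oxygen of the methoxy group, so that oxygen stands on a carbon of the other double bond.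

Two bonds form: C1-C2 and C4-C3. C1-C6 drops to a single bond, C9-C4 drops to a single bond, and C2-C3 drops to a single bond. C6-C9 rises to a double bond.

New in the product are a six-membered ring and a five-membered ring, which share the new bond C4-C3; the tether and C3 and C4 make up the five-membered ring. C1 is now a ring methylene, C2 bears the methoxy group and one hydrogen, and C2, C3 and C4 are drawn as stereocentres.

Gas phase, electronic energies, barriers from the reactant at its lowest located minimum; the geometries come from B3LYP-D3(BJ)/def2-SVP. This step's barrier reads 22.3 kcal/mol at B3LYP-D3(BJ)/def2-SVP and 27.8 kcal/mol at ωB97M-V/def2-TZVP, a move by +5.5 kcal/mol. Its class, 329 steps computed alike, has a median of +5.0 kcal/mol for that change, with eight of ten from +4.1 kcal/mol to +6.1 kcal/mol: this step lies inside that span. A next step of this class computed alike: its barrier at B3LYP-D3(BJ)/def2-SVP plus the class's median, give or take 1.1 kcal/mol, is what to expect at ωB97M-V/def2-TZVP: it held in eight of ten or more of these steps. Tried on this step: 27.3 kcal/mol expected, 27.8 kcal/mol found at ωB97M-V/def2-TZVP: off by 0.5 kcal/mol, inside the allowance.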